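A methyl group, a phenyl ring and a bromophenyl ring sit on or next to the reacting atoms of this step: `C/[N:4]=[C:5](\c1ccc(Br)cc1)[O:6][c:9]1ccccc1>>C[N:4]([C:5](c1ccc(Br)cc1)=[O:6])[c:9]1ccccc1`. The step drawn here, read from left to right, is a Chapman rearrangement.

The starting molecule is an imidate, and its centre is C5. This carbon carries a double bond to the nitrogen N4, a single bond to the oxygen O6 and a benzene ring with bromine on the ring carbon opposite the point of attachment. C5 bears no hydrogen. N4 has two partners as drawn: C5 and the methyl group. O6 links C5 to C9, and C9 is a carbon of the second benzene ring, a plain phenyl ring. Both ring positions next to C9 carry hydrogen, and that ring has no substituent other than O6. The reacting atoms thus form an open chain of four, N4, C5, O6 and C9, with N4 and C9 at its two ends. No formal charge stands on any atom in either structure, and both structures hold the same atoms, so one molecule is simply rearranged.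

The C9-O6 bond breaks and the C9-N4 bond forms, so the phenyl ring ends up on nitrogen in place of oxygen. In the same step, the O6-C5 bond rises to a double bond and the C5-N4 bond drops to a single bond. The product, `C[N:4]([C:5](=[O:6])c1ccc(Br)cc1)[c:9]1ccccc1`, is a tertiary amide: N4 now bears the methyl group, the phenyl ring and C5, while C5 is a carbonyl carbon that keeps its bromophenyl ring.

Both barriers count from the reactant at its lowest located minimum, at B3LYP-D3(BJ)/def2-SVP in the gas phase, with geometries and harmonic frequencies of that level; in this class one molecule passes through the saddle point. Zero-point energy is what a molecule's vibrations keep at absolute zero; a barrier takes in its change from starting point to saddle point. A correction of -1.6 kcal/mol leads from 39.7 kcal/mol in electronic energy to 38.1 kcal/mol with zero-point energy. 127 reactions counted for the class: a median correction of -1.7 kcal/mol, four in five between -1.9 kcal/mol and -1.4 kcal/mol. Taking 1.7 kcal/mol off the electronic barrier of each of these reactions gave the one with zero-point energy to within 0.3 kcal/mol in at least four cases in five: the margin to keep. What the median correction gives here, 38.0 kcal/mol, misses the computed 38.1 kcal/mol by 0.1 kcal/mol: inside the margin.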